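Note to self: start from what stands at the reacting atoms, straight off the drawing. The reaction as drawn: `CC[C:3]#[N+:4][CH2-:2].C[C:9]#[C:7]c1ccc(Cl)cc1>>CC[C:3]1=[N:4][CH2:2][C:9](C)=[C:7]1c1ccc(Cl)cc1`. As drawn, from left to right, this step is a 1,3-dipolar cycloaddition of a nitrile ylide to an alkyne. In the ylide, three heavy atoms carry the reacting ends: C3 bears an ethyl group and has a triple bond to N4, N4 has the formal positive charge, and C2 is a methylene end with the formal negative charge, singly bonded to N4. The alkyne is unsymmetrical. C9 carries a methyl group, and C7 carries a phenyl ring with chlorine para to the point of attachment. C7 and C9 are joined by a triple bond, and neither has a hydrogen. Two bonds form, each between one end of the ylide and one alkyne carbon: C3-C7 joins the ethyl-bearing carbon to the aryl-bearing carbon, and C2-C9 joins the methylene carbon to the methyl-bearing carbon. In the product, C7-C9 is drawn as a double bond, and the carbon-nitrogen bond at C3 is double as well. Neither N4 nor C2 has a formal charge there, and the product is a neutral ring of five atoms.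
No structure was relaxed in a solvent model: each such model acts on the gas-phase geometries as they are; the zero of every barrier is the separated molecules; all barriers rest on electronic energies from B3LYP-D3(BJ)/def2-SVP. For this step a barrier of 6.1 kcal/mol in the gas phase stands beside one of 8.0 kcal/mol in a conductor-like polarizable continuum model of acetonitrile: a change of +1.9 kcal/mol. With 305 steps of this class counted, this change of medium moves the barrier by +1.8 kcal/mol in the median; +1.1 kcal/mol to +2.6 kcal/mol covers eight of ten steps; this step is one of the counted; it lies within that span. Where a further step of this class comes in, the barrier in the conductor-like model of acetonitrile is estimated as the one in the gas phase plus 1.8 kcal/mol, the margin being 0.8 kcal/mol (so far does the span reach from its median); the margin speaks of the shift alone and leaves open whether the continuum model is right. This step's barrier by the rule is 6.1 kcal/mol plus 1.8 kcal/mol, which is 7.9 kcal/mol; the calculation in the conductor-like model of acetonitrile gives 8.0 kcal/mol, and that leaves 0.1 kcal/mol, inside the margin; the barrier in the gas phase, left as it is, lies 1.9 kcal/mol from the value computed in the conductor-like model of acetonitrile.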